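The question: for the step `C(C)(C)=CC[C@H]1O[C@@]1([C@@]1([C@](O)(CCC([C@H]1OC)=O)CCl)[OH:5])C.C1N(CCC1)c1cc[n+:6](cc1)[C:3](=O)C(C)C.C([O-:8])(C)=O>>[C@@H]1(O[C@@]1([C@@]1([C@@](CCC(=O)[C@H]1OC)(O)CCl)[O:5][C:3](C(C)C)=O)C)CC=C(C)C.O=C([OH:8])C.[n:6]1ccc(cc1)N1CCCC1`, which bonds change, what do they look like at the transition state, and what is the barrier?

O5-C3 and H5-O8 form, while C3-N6 and O5-H5 break. The step is an acyl transfer from an acyl pyridinium ion to an alcohol, with a carboxylate taking the proton.

O5 is the oxygen of a hydroxyl group of the substrate, and H5 is its hydrogen. The ring carbon bearing O5 carries no hydrogen; it is bonded to two ring neighbours and to an epoxide carbon. One neighbour bears a methoxy group, the other a second hydroxyl group and a chloromethyl group. The substrate's carbocycle has six ring atoms and holds a ketone group. C3 is the carbonyl carbon of the isobutyryl pyrrolidinopyridinium and bears an isopropyl group. N6 is the ring nitrogen with the formal positive charge, and the pyrrolidine ring stands on the ring carbon para to N6. O8 is an oxygen of the acetate, which carries the formal negative charge. In the products, O5 and C3 belong to an ester group, H5 and O8 to acetic acid, and N6 is a neutral ring nitrogen.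

How long are the four bonds at the transition state? The computed structure shows an O5-C3 length of 1.83 Å and H5-O8 at 1.04 Å and C3-N6 at 1.57 Å and O5-H5 at 1.53 Å at the saddle. What are the reference lengths? For the two bonds that break, the calculation yields a C3-N6 distance of 1.48 Å at the path's reactant end and an O5-H5 distance of 0.99 Å in the path's first minimum. The two new bonds have an O5-C3 distance of 1.35 Å at the product end and an H5-O8 distance of 1.03 Å at the product end of the path.

How much bonding does each of the four carry? Here the bond orders are Wiberg values, from GFN2-xTB. Around C3 the saddle point has a bond order of 0.46 for O5-C3 in the transition structure and a bond order of 0.75 for C3-N6. Around H5 it has a bond order of 0.70 for H5-O8 and a bond order of 0.13 for O5-H5.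

Now the energies. For these, gas-phase electronic energy is meant, measured from the minimum at the start of the path; at the start of the path the molecules form one complex. The source of both geometries and energies is OrbMol v2, which is a neural network potential. The potential approximates ωB97M-V with def2-TZVPD. A small network trained on like steps at the potential's target DFT level corrected each electronic energy. How high does the barrier lie? The computation returns a 15.1 kcal/mol barrier. And the balance of the whole step? It comes out with a reaction energy of -19.6 kcal/mol between the two end minima, the products lying together as one complex. A single conformer and arrangement of the partners was followed, and a lower one may exist. Zero-point energy is not part of the electronic energies, while a hydrogen moves in this step. A hydrogen bond that is not drawn joins the former H5 to N6 at the end. A hydrogen bond that is not drawn joins a hydroxyl hydrogen that stays on its atom to an oxygen (two bonds from O8) at all three points. At the end of this path the pyridine has left the carbon; a shallow tetrahedral adduct on the way is not ruled out at the reference level.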